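The forecaster reasoned from the drawn step `CS[C:3](=[S:7])[O:1][C@@H:6](C)[CH2:9]CCOC(C)=O>>CS[C:3]([SH:7])=[O:1].CC(=O)OCC/[CH:9]=[CH:6]/C` that the thione sulfur S7 would pick up H9 from C9 in one cyclic, concerted motion. As drawn, from left to right, this step is a Chugaev elimination.

The drawing fixes the atoms involved. C3 bears a methylthio group, the doubly bonded S7 and the singly bonded O1. O1 leads on to C6, which carries a methyl group and is joined to C9. C9 carries H9 and a chain that ends in an acetate ester. Reading across to the products, H9-S7 forms while H9-C9 and C6-O1 break. C9-C6 rises to a double bond, O1-C3 rises to a double bond, and C3-S7 drops to a single bond.

The forecaster expected the barrier to lie under the regime of homolysis. It judged that the methyl group on C6 would lower the barrier somewhat by stabilising developing positive character there. It reasoned that the ordinary alkyl chain on C9 would neither acidify H9 much nor hinder it. The forecaster thought the remote acetate too distant to take part. For the geometry, the forecaster argued that the leaving group was a good one and that C6-O1 should stretch considerably before the transfer of H9 ended. It reasoned that H9-S7 should be well on its way to forming on account of the long equilibrium length of a sulfur-hydrogen bond. The forecaster concluded that the transition state would be central with H9 in mid-transfer and the carbon-oxygen cleavage moderately advanced.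

The setting, unless another is named: electronic energy, ωB97X-D/def2-TZVP//B3LYP-D3(BJ)/def2-SVP, the gas phase, with a barrier measured from the reactant at its lowest located minimum. On the way from the reactant, the computed path passes over a barrier that comes to 37.3 kcal/mol in electronic energy above the reactant at its lowest located minimum at ωB97X-D/def2-TZVP//B3LYP-D3(BJ)/def2-SVP in the gas phase. The blind forecast of 34.0 kcal/mol for the barrier in electronic energy above the reactant at its lowest located minimum at ωB97X-D/def2-TZVP//B3LYP-D3(BJ)/def2-SVP in the gas phase was 3.3 kcal/mol too low. Between the two sides of the equation the calculation places a reaction energy of 12.6 kcal/mol in electronic energy between the separate, relaxed molecules of the two sides at ωB97X-D/def2-TZVP//B3LYP-D3(BJ)/def2-SVP in the gas phase.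

The saddle point itself comes next, and it has a single imaginary frequency of 318i cm-1. For the carbon-oxygen bond that breaks, the optimised structures show a C6-O1 distance of 1.47 Å at the reactant end of the path and a C6-O1 distance of 2.19 Å at the transition state. The forecast of 2.05 Å for C6-O1 was 0.14 Å too short, which counts as a hit. On the sulfur side of the moving hydrogen, the path ends with an H9-S7 distance of 1.36 Å at the product end of the path, and the saddle point has an H9-S7 distance of 1.84 Å at the transition state. The forecast of 1.65 Å for H9-S7 was 0.19 Å too short. On the carbon side of the same hydrogen stand an H9-C9 distance of 1.10 Å at the reactant end of the path and an H9-C9 distance of 1.23 Å at the transition state. The four atoms from H9 to O1 are twisted by an angle H9-C9-C6-O1 of -21° at the transition state.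

The motion across the saddle point divides as follows: H9-S7 makes up 48% of the stretching of the three forming and breaking bonds in the imaginary mode, H9-C9 makes up 23% of the stretching of the three forming and breaking bonds in the imaginary mode, and C6-O1 makes up 30% of the stretching of the three forming and breaking bonds in the imaginary mode.

The charges are IAO charges and the bond orders are of Wiberg's kind, in the IAO basis, at B3LYP-D3(BJ)/def2-SVP. The bonds to H9 show a bond order of 0.29 for H9-S7 at the transition state and a bond order of 0.60 for H9-C9, and the carbon-oxygen bond shows a bond order of 0.23 for C6-O1. The heavy-atom frame has a bond order of 1.30 for C9-C6, a bond order of 1.56 for O1-C3 and a bond order of 1.28 for C3-S7. O1 has a charge of -0.31 e on O1 at the reactant end of the path and a charge of -0.45 e on O1 at the transition state. S7 has a charge of -0.21 e on S7 at the reactant end of the path and a charge of -0.22 e on S7 at the transition state.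

How far has each bond come? H9-S7 stands at 31% of its change in bond order, H9-C9 stands at 37% of its change in bond order, and C6-O1 stands at 74% of its change in bond order. C6-O1 is further along than H9-S7 at the transition state, and C6-O1 is further along than H9-C9 at the transition state. The path has a single stage. Along the path H9-C9 and H9-S7 change together. The step has a synchronicity of 0.72 at the transition state. On average the three forming and breaking bonds stand at 47% of their change in bond order at the transition state. The blind forecast that the transition state would be central holds: the transition state is central.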